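`N#CC[N:5]=[N+:4]=[N-:2].CS(=O)(=O)/[CH:6]=[CH:3]/C>>CS(=O)(=O)[C@H:6]1[N:2]=[N:4][N:5](CC#N)[C@@H:3]1C`

`N#CC[N:5]=[N+:4]=[N-:2].C/[CH:3]=[CH:6]/C>>C[C@H:3]1[N:5](CC#N)[N:4]=[N:2][C@@H:6]1C`

Read from left to right, both reactions drawn here are of one class: each is a 1,3-dipolar cycloaddition of an azide to an alkene.

Both reactions start from the same azide, cyanomethyl azide, a chain of three nitrogens in which N5 carries the cyanomethyl group, N4 is the central atom with a formal positive charge, and N2 is the terminal atom with a formal negative charge. The other molecule in each case is a trans alkene with the double bond C3-C6, and C3 carries a methyl group in both. Two bonds form in both reactions: N5-C3 closes at one end of the azide and N2-C6 at the other. N5-N4 drops to a single bond, and C3-C6 drops to a single bond. The one group that is changed sits on C6, an atom that gains a bond. In the methylsulfonyl member, C6 carries a methylsulfonyl group, attached through sulfur, which makes the alkene a vinyl sulfone. In the methyl member, C6 carries a methyl group. Each product is a five-membered ring of N5, N4, N2, C6 and C3, with a double bond between N2 and N4 and the cyanomethyl group on N5. In both products, C3 is bonded to N5 and C6 is bonded to N2.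

The level and the medium stay the same throughout: B3LYP-D3(BJ)/def2-SVP, in the gas phase; both members' barriers are counted from the separated molecules; each structure is optimised at B3LYP-D3(BJ)/def2-SVP, and the harmonic frequencies are computed on it at the same level; no lower barrier is named where the two lie within 1.0 kcal/mol; 298.15 K and 1 atm, ideal gas, are the conditions of the free energies; from two separated molecules a barrier in free energy also counts the free motion that is lost when the two move as one at the saddle point, which the electronic energy leaves out. In electronic energy, the methylsulfonyl member has a barrier of 9.4 kcal/mol and the methyl member one of 12.5 kcal/mol: the methylsulfonyl member has the lower barrier, by 3.1 kcal/mol. In free energy the barrier is 23.9 kcal/mol for the methylsulfonyl member and 25.7 kcal/mol for the methyl member, a gap of 1.8 kcal/mol with the methylsulfonyl member as the lower. The change from electronic energy to free energy moves the methylsulfonyl member's barrier by +14.5 kcal/mol and the methyl member's by +13.2 kcal/mol; the gap, the methyl member's barrier less the methylsulfonyl member's, goes from +3.1 kcal/mol to +1.8 kcal/mol: a move of 1.3 kcal/mol. Taking the counted pairs of the class together, 490 pairs of 505 reactions, a single barrier moves by a median of 13.8 kcal/mol, the gap of a pair by a median of 0.5 kcal/mol, signs left aside; eight of ten gaps stay within 1.0 kcal/mol; among the 278 pairs with a called gap in electronic energy the order is the same in free energy for 222, the other way round for none and too close to call for 56; the count takes in this pair too. As for a further pair of this class, the gap in electronic energy stands for the gap in free energy, give or take 1.0 kcal/mol in eight cases of ten; against a gap's 0.5 kcal/mol, a barrier's own median move is 13.8 kcal/mol: twice as much or more; none of these numbers says how accurate the harmonic treatment is. This pair's gap moves by 1.3 kcal/mol, beyond the allowance of 1.0 kcal/mol; and the order stands: the lower barrier is the methylsulfonyl member's in electronic energy and in free energy.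

How often such an estimate holds was counted on some computed cases of the class; for further cases it may hold less often.

Outside that comparison, on the same geometries, the more reliable ωB97M-V/def2-TZVP gives electronic barriers of 16.5 kcal/mol for the methylsulfonyl member and 19.0 kcal/mol for the methyl member.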